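The question is how high the barrier of the step `COC(OC)/[CH:2]=[CH:6]/[CH2:9][B:7](C)C>>COC(OC)[C@@H:2]([CH:6]=[CH2:9])[B:7](C)C` is, and what that height means. In the reactant, B7 carries two methyl groups and is bonded to the methylene carbon C9. C9 is joined to C6, C6 is double-bonded to C2, and C2 bears the dimethoxymethyl group. In the product, C2 holds that group, B7 and a vinyl group. B7-C2 forms and B7-C9 breaks, while C6-C2 drops to a single bond and C9-C6 rises to a double bond. The step drawn here, read from left to right, is a 1,3-borotropic shift of an allylboron compound.

The forecaster pictured a compact bridged passage in which boron spans C9 and C2. It reasoned that the empty orbital on boron should interact with the alkene. The main cost should be the tight geometry and the partial loss of the old carbon-boron bond ahead of the new one. The two methyl groups should make boron somewhat less electrophilic and should lift the barrier modestly above the simplest case. The forecaster expected the terminal vinyl group of the product to be a little less stable than the internal alkene of the reactant. It expected a slightly weaker carbon-boron bond at the secondary carbon C2. A nearby acetal oxygen might lean toward the empty orbital on B7 and might give a small stabilisation. The forecaster concluded that the step should be close to thermoneutral and very slightly uphill.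

Barriers are counted from the reactant at its lowest located minimum; unless something else is named they are given in electronic energy, in the gas phase, at ωB97M-V/def2-TZVP//B3LYP-D3(BJ)/def2-SVP. The calculation gives a barrier of 11.2 kcal/mol in electronic energy above the reactant at its lowest located minimum at ωB97M-V/def2-TZVP//B3LYP-D3(BJ)/def2-SVP in the gas phase. Concerning the height of the climb, the blind forecast of 17.0 kcal/mol for the barrier in electronic energy above the reactant at its lowest located minimum at ωB97M-V/def2-TZVP//B3LYP-D3(BJ)/def2-SVP in the gas phase lies 5.8 kcal/mol over the calculated value.

Zero-point energy comes next, with a barrier of 12.2 kcal/mol in electronic energy with zero-point energy above the reactant at its lowest located minimum at ωB97M-V/def2-TZVP//B3LYP-D3(BJ)/def2-SVP in the gas phase. Enthalpy brings a barrier of 11.2 kcal/mol in enthalpy above the reactant at its lowest located minimum at ωB97M-V/def2-TZVP//B3LYP-D3(BJ)/def2-SVP in the gas phase. The free energy of activation is the free-energy difference between the saddle point and the reactant, the quantity that enters the rate of a step. The harmonic treatment yields a barrier of 14.8 kcal/mol in free energy (harmonic, 1 atm) above the reactant at its lowest located minimum at ωB97M-V/def2-TZVP//B3LYP-D3(BJ)/def2-SVP in the gas phase. The other standard state yields a barrier of 14.8 kcal/mol in free energy (harmonic, 1 M) above the reactant at its lowest located minimum at ωB97M-V/def2-TZVP//B3LYP-D3(BJ)/def2-SVP in the gas phase. The treatment of the low modes brings a barrier of 13.7 kcal/mol in free energy (low modes after Grimme, 1 atm) above the reactant at its lowest located minimum at ωB97M-V/def2-TZVP//B3LYP-D3(BJ)/def2-SVP in the gas phase. With the other standard state, the figure is a barrier of 13.7 kcal/mol in free energy (low modes after Grimme, 1 M) above the reactant at its lowest located minimum at ωB97M-V/def2-TZVP//B3LYP-D3(BJ)/def2-SVP in the gas phase.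

The level of theory is the next question. On the geometries optimised at B3LYP-D3(BJ)/def2-SVP, the saddle point's and those of the minima on both sides, the barrier in electronic energy above the reactant at its lowest located minimum in the gas phase comes to 13.5 kcal/mol at B3LYP-D3(BJ)/def2-SVP, 15.9 kcal/mol at B3LYP-D3(BJ)/def2-TZVP, 8.2 kcal/mol at M06-2X/6-31G(d), 7.9 kcal/mol at PBE0-D3(BJ)/def2-SVP and 11.2 kcal/mol at ωB97M-V/def2-TZVP. One at a time, going from B3LYP-D3(BJ)/def2-SVP to B3LYP-D3(BJ)/def2-TZVP//B3LYP-D3(BJ)/def2-SVP, in electronic energy in the gas phase, raises the barrier, counted from the reactant at its lowest located minimum, by 2.4 kcal/mol. In turn, going from B3LYP-D3(BJ)/def2-SVP to M06-2X/6-31G(d)//B3LYP-D3(BJ)/def2-SVP, in electronic energy in the gas phase, lowers the barrier, counted from the reactant at its lowest located minimum, by 5.3 kcal/mol. Likewise, going from B3LYP-D3(BJ)/def2-SVP to PBE0-D3(BJ)/def2-SVP//B3LYP-D3(BJ)/def2-SVP, in electronic energy in the gas phase, lowers the barrier, counted from the reactant at its lowest located minimum, by 5.6 kcal/mol.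

Solvent models come last. Going from the gas phase to a conductor-like polarizable continuum model of acetonitrile at B3LYP-D3(BJ)/def2-SVP, in electronic energy, moves the barrier, counted from the reactant at its lowest located minimum, by 0.1 kcal/mol, which counts as about the same, and going from the gas phase to the SMD (solvation model based on density) continuum model of acetonitrile at B3LYP-D3(BJ)/def2-SVP, in electronic energy, moves the barrier, counted from the reactant at its lowest located minimum, by 0.1 kcal/mol, which counts as about the same. Going from the gas phase to a conductor-like polarizable continuum model of toluene at B3LYP-D3(BJ)/def2-SVP, in electronic energy, moves the barrier, counted from the reactant at its lowest located minimum, by 0.0 kcal/mol, which counts as about the same, and going from the gas phase to the SMD (solvation model based on density) continuum model of toluene at B3LYP-D3(BJ)/def2-SVP, in electronic energy, moves the barrier, counted from the reactant at its lowest located minimum, by 0.1 kcal/mol, which counts as about the same.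

The step ends with a 1.8 kcal/mol reaction energy in electronic energy between the minima at the two ends of the path at ωB97M-V/def2-TZVP//B3LYP-D3(BJ)/def2-SVP in the gas phase. The path also has a 1.8 kcal/mol reaction energy in electronic energy between the minima at the two ends of the path at B3LYP-D3(BJ)/def2-SVP in the gas phase. The two sides show a 0.8 kcal/mol reaction energy in electronic energy between the separate, relaxed molecules of the two sides at ωB97M-V/def2-TZVP//B3LYP-D3(BJ)/def2-SVP in the gas phase. The blind forecast of 1.5 kcal/mol for the reaction energy in electronic energy between the separate, relaxed molecules of the two sides at ωB97M-V/def2-TZVP//B3LYP-D3(BJ)/def2-SVP in the gas phase lies 0.7 kcal/mol over the calculated value and counts as a hit.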